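Which bonds does the step `C[N-:9][N+:4]#[C:2]C(F)(F)F.CC(=O)OC[C:5]#[C:1]C>>CC(=O)OC[c:5]1[n:9](C)[n:4][c:2](C(F)(F)F)[c:1]1C` make and break, and what stands at its reacting atoms?

The step drawn here, read from left to right, is a 1,3-dipolar cycloaddition of a nitrile imine to an alkyne.

Two bonds have to be made, C2-C1 and N9-C5, and no bond has to break outright. C2-N4 and C1-C5 are triple on the left, and each drops to a double bond on the right. The left side holds two molecules. The nitrile imine `C[N-:9][N+:4]#[C:2]C(F)(F)F` is an open chain: a methyl group on N9, then N4, then C2, which carries a trifluoromethyl group. N9 bears a formal negative charge and N4 a formal positive one. The alkyne `C[C:1]#[C:5]COC(C)=O` is an acetate ester: C1 carries a methyl group, and C5 carries a methylene group bonded to the ester oxygen. The right side holds one molecule, the pyrazole `CC(=O)OC[c:5]1[c:1](C)[c:2](C(F)(F)F)[n:4][n:9]1C`, with no formal charge on any atom. Its ring has five atoms, in the sequence N9, N4, C2, C1, C5, and C5 closes back onto N9. As drawn, N9 with its methyl group stands next to C5 with its methylene group, and C2 with the trifluoromethyl group stands next to C1 with its methyl group. N4 is the one ring atom with no substituent.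

A reaction energy is the difference between the separate, relaxed molecules of the two sides; all energies are electronic energies in the gas phase; one set of geometries, optimised at B3LYP-D3(BJ)/def2-SVP, serves both levels. For this step the calculation gives a reaction energy of -114.6 kcal/mol at M06-2X/def2-TZVP and of -118.6 kcal/mol at ωB97M-V/def2-TZVP: a shift of -4.0 kcal/mol. Among the 384 steps counted for this class, the median shift is -4.0 kcal/mol, with eight of ten between -5.1 kcal/mol and -3.1 kcal/mol; this step, one of those counted, lies inside that span. On a further step of the class, the reaction energy at ωB97M-V/def2-TZVP is estimated as the one at M06-2X/def2-TZVP less 4.0 kcal/mol, allowing 1.1 kcal/mol, as far as that span reaches from the median; what the margin covers is the shift's spread among the counted steps, not the error of either level. Worked on this step, -114.6 kcal/mol less 4.0 kcal/mol makes -118.6 kcal/mol: the value at ωB97M-V/def2-TZVP, to the tenth.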